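Which bonds have to be made and which have to be broken to get from one side to the other of `CC[C:6](=[CH2:1])[CH2:9][O:5][C:3](N(C)C)=[S:4]>>CC[C:6]([CH2:1][S:4][C:3](N(C)C)=[O:5])=[CH2:9]`?

S4-C1 has to be made, and O5-C9 has to be broken. As drawn, from left to right, this step is a [3,3] rearrangement of an O-allylic thiono compound to the S-allylic thiolo compound, drawn as one step.

Take the left side. Its molecule has a carbon, C3, that carries a dimethylamino group, a double bond to the sulfur S4 and a single bond to the oxygen O5. O5 links C3 to C9, a methylene carbon, and C9 is bonded to C6. C6 bears an ethyl group and a double bond to C1, a methylene end. On the right side, the carbon C3 with its dimethylamino group has a double bond to O5 and a single bond to S4. S4 links C3 to C1, which is here a methylene carbon bonded to C6. C9 is the methylene end of a double bond to C6, and it carries no oxygen. In the drawing, C3-O5 rises to a double bond and S4-C3 drops to a single bond. C9-C6 rises to a double bond and C6-C1 drops to a single bond.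

One set of geometries, optimised at B3LYP-D3(BJ)/def2-SVP, serves both levels; reaction energies are differences between the reactant and the product, each at its lowest located minimum; electronic energies in the gas phase are used throughout. At B3LYP-D3(BJ)/def2-SVP this step's reaction energy is -12.0 kcal/mol; at B3LYP-D3(BJ)/def2-TZVP it is -14.3 kcal/mol; the shift is -2.3 kcal/mol. Among the 367 steps counted for this class, the median shift is -2.3 kcal/mol, with eight of ten between -2.7 kcal/mol and -1.8 kcal/mol; this step, one of those counted, lies inside that span. For a further step in this class, the class's rule gives that step's reaction energy at B3LYP-D3(BJ)/def2-TZVP as the one at B3LYP-D3(BJ)/def2-SVP less 2.3 kcal/mol, with a margin of 0.5 kcal/mol, that span's farthest reach from its median; it is the shift's spread that the margin measures: how near either level comes to the true value is another matter. On this step -12.0 kcal/mol less 2.3 kcal/mol gives -14.3 kcal/mol, which is the value computed at B3LYP-D3(BJ)/def2-TZVP to the tenth; without the median shift the two values lie 2.3 kcal/mol apart.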